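Look at what sits on the reacting atoms in `C[C@:7]1(c2c(F)c(F)c(F)c(F)c2F)[CH2:4][C:8](=O)[O:5]1>>C[C:7](c1c(F)c(F)c(F)c(F)c1F)=[O:5].O=[C:8]=[CH2:4]`. As drawn, from left to right, this step is a [2+2] cycloreversion of a beta-lactone to a ketene and a carbonyl compound. Which atoms make up the four-membered ring of the reactant? C7, C4, C8 and O5, each bonded to the next, and O5 bonded back to C7. What does C7 carry? Beyond its two ring partners, a methyl group and a pentafluorophenyl ring, whose five fluorine atoms occupy every position of that aromatic ring other than the one bonded to C7. C4 is a methylene carbon between C7 and C8, with two hydrogens and nothing else on it. C8 is the carbonyl carbon of the lactone: it bears an oxygen outside the ring by a double bond, and O5 is its ester oxygen. Which bonds have to change? Two bonds break: C4-C7 and O5-C8. C7-O5 rises to a double bond, and you get the ketone `C[C:7](=[O:5])c1c(F)c(F)c(F)c(F)c1F`, with C7 as its carbonyl carbon and O5 as its carbonyl oxygen. C4-C8 rises to a double bond as well, and these two atoms make up the ketene `[CH2:4]=[C:8]=O`, with a methylene end at C4. How many partners does C7 have? Four in the reactant, all different, and three in the ketone. And C8? Three in the reactant, two in the ketene.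

Every barrier here is an electronic energy at B3LYP-D3(BJ)/def2-SVP; nothing was optimised in a solvent model: the gas-phase geometries are kept, and the energy in such a model is computed on them as they are; each barrier stands above the reactant at its lowest located minimum. For this step the calculation gives a barrier of 50.3 kcal/mol in a conductor-like polarizable continuum model of acetonitrile and of 50.7 kcal/mol in the SMD (solvation model based on density) continuum model of acetonitrile; the shift with the change of model is +0.4 kcal/mol. Across the 167 steps counted in this class, the shift of the barrier has +0.5 kcal/mol as its median and +0.3 kcal/mol to +0.8 kcal/mol as the span of eight in ten; this step belongs to those counted and lies within that span. As for a further step of this class, to get the barrier in the SMD model of acetonitrile, add 0.5 kcal/mol to the one in the conductor-like model of acetonitrile; the margin on that is 0.3 kcal/mol, the farthest that the span runs from its median; such a margin leaves each model's own error aside; the margin of this class is larger than half of its median shift (0.3 kcal/mol against 0.5 kcal/mol): in eight of ten counted steps the barrier shifts the same way, by +0.3 kcal/mol at one end and +0.8 kcal/mol at the other. This step's barrier by the rule is 50.3 kcal/mol plus 0.5 kcal/mol, which is 50.8 kcal/mol, beside 50.7 kcal/mol computed in the SMD model of acetonitrile; the two lie 0.1 kcal/mol apart, inside the margin; had nothing been added, 0.4 kcal/mol would lie between the two.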